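Bonds to break and to remake, by atom label, all in this drawing: `CC(=O)O[C:8]1=[C:6](C)[CH2:7][N:5]=[N:4][CH2:3]1>>CC(=O)O[C:8]([C:6](C)=[CH2:7])=[CH2:3].[N:5]#[N:4]`. The step drawn here, read from left to right, is a retro-Diels-Alder loss of dinitrogen from a 3,6-dihydropyridazine to a diene. The two that break are C7-N5 and C3-N4, the two carbon-nitrogen bonds of the ring. No pair of atoms that starts apart ends up bonded: everything else is a change of order between neighbours already joined. C7-C6 rises to a double bond. C8-C3 rises to a double bond. C6-C8 drops to a single bond. N4-N5 rises to a triple bond, and that pair of atoms leaves as `N#N`.

Now the molecules one at a time. The reactant `CC(=O)O[C:8]1=[C:6](C)[CH2:7][N:5]=[N:4][CH2:3]1` is a six-membered ring of four carbons and two adjacent nitrogens. Walking round it: C3, C8, C6, C7, N5, N4, and back to C3. Its two double bonds as drawn are C6-C8 and N4-N5, and they stand across the ring from each other. C3 and C7 are the two methylene carbons of the ring. C3 is bonded to N4 and C8; C7 is bonded to N5 and C6. Nothing in the drawing carries a formal charge, and the nitrogens bear neither a substituent nor a hydrogen.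

What the step bears at the reacting atoms: C8 carries an acetyloxy group, attached through its ester oxygen, and C6 carries a methyl group. Neither of these two carbons has a hydrogen. The two groups stand on neighbouring carbons, at the two ends of the ring's carbon-carbon double bond. The acetyloxy group is one atom away from C3 and the methyl group is one atom away from C7, so the two methylene carbons have different neighbours, and C7-N5 and C3-N4 are two different bonds.

The product `[CH2:7]=[C:6](C)[C:8](=[CH2:3])OC(C)=O` is an open chain: C3, C8, C6, C7, with C3 and C7 as its methylene ends. C8-C3 and C7-C6 are its double bonds, and C6-C8 is the single bond between them. The acetyloxy group stays on C8 and the methyl group stays on C6, and no bond inside either group changes. No hydrogen moves anywhere in the step.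

Energies are electronic, at B3LYP-D3(BJ)/def2-SVP in the gas phase, counted from the minimum at the reactant end of the path; how far a bond has come means the share made of its change in Wiberg bond order between the path's two ends. 11.9 kcal/mol is the barrier, -29.6 kcal/mol the reaction energy. At the saddle point C7-N5 measures 1.84 Å (bond order 0.58) and C3-N4 measures 1.83 Å (bond order 0.59). On the mean the two breaking bonds have come 39% of their way at the saddle point; the 274 steps of its class computed alike show a median of 38%, eight of ten between 35% and 41%: this step lies inside that span. Up to a reaction energy of -31.5 kcal/mol, their median, these steps make up the more downhill half, with saddle points at a median of 38%; the other half at 39%: within a point of each other: in this class the two halves do not part; this step is of the less downhill half. Three classes, computed alike and ordered by their median reaction energies, each with that median and, behind it, the median of how far the bonds have come at its saddle points: this step's class, 274 steps: -31.5 kcal/mol, 38%; a Wolff rearrangement, 90 steps: -23.2 kcal/mol, 40%; a [2+2] cycloreversion of a beta-lactone to a ketene and a carbonyl compound, 143 steps: +25.4 kcal/mol, 62%. A next step of this step's class has 3 points to allow for around the class's median: eight of ten or more of its steps keep within that. At the more reliable ωB97M-V/def2-TZVP the median reaction energy for the Wolff rearrangement would be about -33 kcal/mol in place of -23.2 kcal/mol.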